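The first thought on seeing the structures goes to the six labelled atoms: `[C:3](/[C@]12[C@@H]3C[C@]([C@]2(C(C(C)C)=C3)C(=O)O)(C=O)[C@@H]2CC[C@@H](C)[C@H]2C1)(=[CH:7]\CC1CCCCC1)[O:2][CH2:1][CH:9]=[CH2:8]>>C1C(C[C@H:7]([C:3]([C@@]23[C@@]4(C(O)=O)[C@@]([C@H]5[C@@H]([C@@H](CC5)C)C2)(C[C@@H]3C=C4C(C)C)C=O)=[O:2])[CH2:8][CH:9]=[CH2:1])CCCC1`. The drawing shows the Claisen rearrangement of an allyl enol ether. In the reactant O2 links C3, a carbon of the enol double bond, to the methylene carbon C1, and the allyl double bond lies between C9 and C8. C3 also bears a quaternary carbon of the caged framework, and C7 bears a cyclohexylmethyl group. Between the two drawn sides C8-C7 forms and C1-O2 breaks; in the product O2 is the carbonyl oxygen of a ketone at C3.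

The forecaster reasoned that these six atoms would form a cyclic transition state. It reasoned that the caged carbon on C3 would lower the barrier of the unsubstituted parent, since it should stabilise a polarised transition state. It argued that the enol ether would gain as C3 flattened into a carbonyl carbon, but it was mistaken about the flattening, since C3 is already planar in the reactant. The forecaster thought the alkyl substituent on C7 would help a little, though it would add some cost at the forming bond. The forecaster concluded that the barrier should lie somewhat below that of the parent. The forecaster expected bond breaking to be ahead of bond making at the transition state. C1-O2 should be stretched somewhat beyond its length in the parent, given the stabilising substitution at C3. C8-C7 should stay long, with the surroundings of C7 keeping it from getting much shorter.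

OrbMol v2 (a neural network potential) supplied energies and coordinates. Barriers start from the minimum at the start of the path, as gas-phase electronic energy. The step has a 28.7 kcal/mol barrier; the blind guess of 26.0 kcal/mol for the barrier ended up 2.7 kcal/mol too low. The step as a whole comes with a reaction energy that comes to -21.5 kcal/mol between the path's two minima. One starting conformer underlies the barrier.

Now the bonds of the six-atom array. The bond orders are of Wiberg's kind, from GFN2-xTB. The two bonds that change as drawn appear as C8-C7 with a bond order of 0.35 at the transition state and C1-O2 with a bond order of 0.44. Among the remaining links, the computation shows C3-C7 with a bond order of 1.43 and O2-C3 with a bond order of 1.39. The allyl part shows C9-C1 with a bond order of 1.39 and C8-C9 with a bond order of 1.53.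

The lengths complete the account. For the breaking bond, the computed structure shows C1-O2 measuring 1.43 Å at the reactant end of the path. The calculation then shows C1-O2 at 1.91 Å at the saddle, and the forecast of 2.00 Å for C1-O2 turned out 0.09 Å too long. For the new bond, the computed geometry has C8-C7 at 1.55 Å at the product end of the path. The calculation then shows C8-C7 of length 2.24 Å at the saddle. The forecast of 2.30 Å for C8-C7 ended up 0.06 Å too long. The potential mimics ωB97M-V/def2-TZVPD. A correction fitted to DFT on similar steps lowered the energy of the saddle point by three tenths of a kcal/mol.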